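Which bonds have to be made and which broken in `C1CC12[CH:9]=[CH:2][CH:4]=[CH:5]2.C[C:6](c1ccccc1)=[S:8]>>C[C@@:6]1(c2ccccc2)[C@H:9]2C3(CC3)[C@H:5]([CH:4]=[CH:2]2)[S:8]1`, and what does the calculation say about its reaction energy?

The step drawn here, read from left to right, is a hetero-Diels-Alder reaction of a diene with a thiocarbonyl compound.

Two bonds have to be made, C9-C6 and C5-S8, and neither exists on the left of the arrow. No bond has to be broken entirely; the changes on the reactant side are changes of double bonds into single ones. Let us start with the molecules. The diene `[CH:2]1=[CH:9]C2([CH:5]=[CH:4]1)CC2` is a five-membered ring whose two double bonds are C9-C2 and C4-C5, joined by the single bond C2-C4. C9 and C5 are the ends of the diene, and each carries one hydrogen. The remaining ring atom is bonded to both C9 and C5, and it is a spiro carbon shared with a three-membered ring. The partner `C[C:6](=[S:8])c1ccccc1` is a thioketone: C6 is double-bonded to S8 and carries a methyl group and a phenyl group. On the way to the product, C6-S8 drops to a single bond, C9-C2 drops to a single bond, C4-C5 drops to a single bond, and C2-C4 rises to a double bond. The product `C[C@:6]1(c2ccccc2)[S:8][C@H:5]2[CH:4]=[CH:2][C@@H:9]1C21CC1` is bicyclic. C9, C6, S8, C5, C4 and C2 make up a six-membered ring, and the spiro carbon stands as a one-atom bridge between C9 and C5. C9 is bonded to C6, C2, the spiro carbon and a hydrogen. C5 is bonded to S8, C4, the spiro carbon and a hydrogen. C6 holds the methyl group, the phenyl group, S8 and C9. S8 is bonded to C6 and C5, and the drawing gives C6, C9 and C5 defined configurations.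

The comparison is of electronic energies in the gas phase; both levels are run on one set of geometries, from B3LYP-D3(BJ)/def2-SVP; reaction energies are differences between the separate, relaxed molecules of the two sides. The reaction energy of this step is -18.0 kcal/mol at M06-2X/def2-TZVP, -22.7 kcal/mol at ωB97M-V/def2-TZVP: a shift of -4.7 kcal/mol. For this class (160 counted steps), shifts run from -4.3 kcal/mol to -1.4 kcal/mol in eight cases of ten, with a median of -2.8 kcal/mol; this step, one of those counted, lies under that span. For a further step of this class, take 2.8 kcal/mol off its reaction energy at M06-2X/def2-TZVP to estimate the one at ωB97M-V/def2-TZVP; 1.5 kcal/mol is the margin, that span's farthest reach from its median; that margin is on the change of level alone; a margin of more than half the median (1.5 kcal/mol on 2.8 kcal/mol) leaves the sign of the shift settled in eight cases of ten and its size open between -4.3 kcal/mol and -1.4 kcal/mol: what carries over is which way, not how far. On this step: -18.0 kcal/mol less 2.8 kcal/mol gives -20.8 kcal/mol; the calculation at ωB97M-V/def2-TZVP has -22.7 kcal/mol, 1.9 kcal/mol away, outside the margin; without the median shift the two values lie 4.7 kcal/mol apart.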